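`C/[C:6](C1OCCO1)=[S+:5]\[O-:8].FC(F)(F)[C:4]#[CH:3]>>C[C@@:6]1(C2OCCO2)[S:5][O:8][C:4](C(F)(F)F)=[CH:3]1`

`C/[C:6](c1ccc(C#N)cc1)=[S+:5]\[O-:8].FC(F)(F)[C:4]#[CH:3]>>C[C@:6]1(c2ccc(C#N)cc2)[S:5][O:8][C:4](C(F)(F)F)=[CH:3]1`

The pair shown is made of two reactions of a single class: from left to right as drawn, a 1,3-dipolar cycloaddition of a sulfine (a thiocarbonyl oxide) to an alkyne each time.

The 1,3-dioxolan-2-yl member and the 4-cyanophenyl member differ in one group, the substituent on C6. In the 1,3-dioxolan-2-yl member this group is a saturated five-membered ring with two oxygen atoms, bound through the carbon that stands between them. In the 4-cyanophenyl member it is a benzene ring, bound through the carbon opposite the one that bears the cyano group. On the left-hand side of each reaction stand two molecules. One is the sulfine: C6 carries a methyl group and the changed group and is double-bonded to S5, and S5, with a formal positive charge, is bonded to O8, with a formal negative charge. The other is the alkyne, with the triple bond C3-C4, a hydrogen on C3 and a trifluoromethyl group on C4. On the right-hand side stands one neutral molecule, with a five-membered ring of C6, S5, O8, C4 and C3. Two bonds are new there: C6-C3 and O8-C4. C6-S5 drops to a single bond, and C3-C4 is a double bond in the ring. The formal charges on S5 and O8 are gone. The changed group sits directly on C6, one of the atoms whose bonds change, on both sides of each reaction.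

The level B3LYP-D3(BJ)/def2-SVP and electronic energy are common to the four reaction energies; both reaction energies are defined alike: the difference between the separate, relaxed molecules of the two sides, with the left-hand side subtracted; two reaction energies within 1.0 kcal/mol of each other are too close to call; otherwise the more negative one is named as the lower; structures are not part of the comparison: reactants and products are the gas-phase ones in both media. The reaction energies in the gas phase are -68.2 kcal/mol (the 1,3-dioxolan-2-yl member) and -60.7 kcal/mol (the 4-cyanophenyl member): a difference of 7.5 kcal/mol, and the 1,3-dioxolan-2-yl member lies lower. The 1,3-dioxolan-2-yl member has a reaction energy of -63.8 kcal/mol in a conductor-like polarizable continuum model of acetonitrile, the 4-cyanophenyl member one of -57.0 kcal/mol; the difference comes to 6.8 kcal/mol, and the lower value belongs to the 1,3-dioxolan-2-yl member. The difference, the 4-cyanophenyl member's reaction energy less the 1,3-dioxolan-2-yl member's, is what a formal exchange would cost or give: the 4-cyanophenyl member's reaction forwards together with the 1,3-dioxolan-2-yl member's backwards. Putting the conductor-like model of acetonitrile in place of the gas phase shifts the 1,3-dioxolan-2-yl member's reaction energy by +4.4 kcal/mol and the 4-cyanophenyl member's by +3.7 kcal/mol; the difference was +7.5 kcal/mol and becomes +6.8 kcal/mol: a change of 0.7 kcal/mol. For this class the count runs over 566 pairs, which draw on 461 reactions: this change of medium shifts a reaction energy by 4.7 kcal/mol and the difference within a pair by 0.5 kcal/mol, median sizes; in eight pairs out of ten the difference changes by at most 1.0 kcal/mol; of 435 pairs with a lower member in the gas phase, that member is still the lower in the conductor-like model of acetonitrile in 411, the other one in 1, and the call is too close in 23; this pair is part of that count. For one more pair from the class, estimate the difference in the conductor-like model of acetonitrile by the one in the gas phase; eight times out of ten the two lie within 1.0 kcal/mol; of the 435 ranked pairs the ranking survives in 411; one reaction energy alone shifts by 4.7 kcal/mol in the median, at least double the 0.5 kcal/mol of a difference; the accuracy of the continuum model is not what these counts test. Held against that rule, this pair's difference changes by 0.7 kcal/mol, within the rule's 1.0 kcal/mol; the 1,3-dioxolan-2-yl member stays the lower member, in the gas phase and in the conductor-like model of acetonitrile.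

How often such an estimate holds was counted on some computed cases of the class; for further cases it may hold less often.

Oxidised sulfur needs a larger basis than def2-SVP. With the geometries unchanged, a better level, ωB97M-V/def2-TZVP, gives gas-phase reaction energies of -56.9 kcal/mol for the 1,3-dioxolan-2-yl member and -51.9 kcal/mol for the 4-cyanophenyl member.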